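Look at the drawn reaction, `CC(=O)[CH:5]=[N+:1]=[N-:6].C/[N:9]=[CH:7]/CC(F)F>>CC(=O)[C@@H:5]1[N:1]=[N:6][N:9](C)[C@H:7]1CC(F)F`, and begin with the groups. C5 carries one hydrogen and a carbonyl group with a methyl on it, and it is bonded to N1, which leads on to the end nitrogen N6. In the other molecule, N9 carries a methyl group, and C7 carries a methylene group that leads to a carbon with two fluorines.

The step drawn here, read from left to right, is a 1,3-dipolar cycloaddition of a diazo compound to an imine. Partner A is `CC(=O)[CH:5]=[N+:1]=[N-:6]`, which bears N1, C5 and N6, and partner B is `C/[N:9]=[CH:7]/CC(F)F`, which bears C7 and N9.

What must change? You need two new bonds: C5-C7 forms and N6-N9 forms, so a five-membered ring closes. C5-N1 drops to a single bond, and so does C7-N9. Now ask yourself: is there an intermediate on the way, and how far have the new bonds come at the saddle point? Which partner gives electrons? How high is the climb, and where does it end?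

Take the intermediate: the path has a single stage. And the geometry? The saddle point has 2.04 Å for C5-C7 and 2.07 Å for N6-N9 at the transition state. At the other end stand C5-C7 measuring 1.54 Å at the product end of the path and N6-N9 measuring 1.36 Å.

For the bonding, one convention: bond orders are Wiberg bond orders in the IAO basis and charges are IAO charges, at B3LYP-D3(BJ)/def2-SVP. How far have the new bonds come? C5-C7 stands at 49% of its change in bond order at the transition state, and N6-N9 stands at 34% of its change in bond order. Among the old bonds, the calculation has a C5-N1 bond order of 1.13 and a C7-N9 bond order of 1.45. So where does this point lie between reactant and product? This is a central transition state.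

Which partner gives electrons? Partner A has given up 0.10 e of charge at the transition state, and partner B has taken up 0.10 e of charge at the transition state.

Now the energy. Barriers are counted from the separated molecules; unless something else is named they are given in electronic energy with zero-point energy, in the gas phase, at ωB97M-V/def2-TZVP//B3LYP-D3(BJ)/def2-SVP. For this step you get a 24.3 kcal/mol barrier in electronic energy with zero-point energy above the separated molecules at ωB97M-V/def2-TZVP//B3LYP-D3(BJ)/def2-SVP in the gas phase.

What does it cost to bend each partner into shape, and what comes back from their contact? The 29.5 kcal/mol of electronic energy to distort partner A, the 14.4 kcal/mol of electronic energy to distort partner B and the electronic interaction energy of -25.5 kcal/mol between them add up to the barrier of 18.4 kcal/mol in electronic energy above the separated molecules at B3LYP-D3(BJ)/def2-SVP in the gas phase.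

And where does the step end? The calculation arrives at a reaction energy of -18.2 kcal/mol in electronic energy with zero-point energy between the separate, relaxed molecules of the two sides at ωB97M-V/def2-TZVP//B3LYP-D3(BJ)/def2-SVP in the gas phase.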